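The ring of reacting atoms at the saddle point of `CC(C)(C)[C:9]([CH2:2][O:5][CH:3]=[CH2:4])=[CH2:8]>>CC(C)(C)[C:9](=[CH2:2])[CH2:8][CH2:4][CH:3]=[O:5]` has six atoms in a chair: C4, C3, O5, C2, C9 and C8. The reactant as drawn is an open chain, and O5 links its two carbon arms. On one side O5 is joined to C3, and C3 carries a double bond to the terminal methylene carbon C4. On the other side O5 is joined to the methylene carbon C2, which is joined to C9, and C9 carries a double bond to the terminal methylene carbon C8 and bears the tert-butyl group. Read from C4 to C8, the chain is a run of six atoms with a double bond at each end, and its two ends, C4 and C8, share no bond in the reactant. All six atoms belong to one molecule, and no second partner enters the step.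

Six bonds change in this one step. C4-C8 forms between the two terminal methylene carbons, and O5-C2 breaks, which parts the chain at the oxygen. The other four bonds change their order in the same step: C3-O5 rises to a double bond, C2-C9 rises to a double bond, C4-C3 drops to a single bond and C9-C8 drops to a single bond. The product as drawn carries these changes: C3 and O5 are now the carbonyl of an aldehyde group, C2 is a terminal methylene carbon double-bonded to C9, and C8 and C4 are two methylene carbons in a row between C9 and C3. The tert-butyl group stays on C9, and none of its bonds changes. As drawn, the product is again an open chain.

Each number in a solvent rests on single points at the gas-phase geometries, in electronic energy at B3LYP-D3(BJ)/def2-SVP, and is set against the gas phase; the barrier is counted from the minimum at the reactant end of the path; up to 0.5 kcal/mol counts as about the same. The calculation finds for this step a barrier of 26.8 kcal/mol in the gas phase. In the conductor-like model acetonitrile lowers the barrier by 1.2 kcal/mol and toluene lowers it by 0.7 kcal/mol. In SMD acetonitrile lowers the barrier by 1.0 kcal/mol and toluene lowers it by 0.6 kcal/mol. The tert-butyl group on C9 is no part of the six reacting atoms. For each solvent the two continuum models, the conductor-like one and SMD, give barriers within 0.5 kcal/mol of each other. Charges are IAO charges. The labelled atoms are C2, C3, C4, O5, C8 and C9, the six atoms of the chain as drawn, and at them C4-C8 forms, O5-C2 breaks, C3-O5 rises to a double bond, C2-C9 rises to a double bond, C4-C3 drops to a single bond and C9-C8 drops to a single bond. Signs aside, the labelled atoms bear 0.13 e more charge at the transition state than at the reactant end of the path. Take 100 steps computed alike whose labelled atoms bear over 0.10 e more charge, signs aside, at the transition state: acetonitrile in the conductor-like model lowers the barrier in 64 of them, leaves it about the same in 20 and raises it in 16; this step is among the 64 with the lower barrier; in SMD acetonitrile lowers this step's barrier.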